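I start with the drawing. Here is the step: `CC(C)(C)O[C:8](=[CH2:1])/[CH:3]=[CH:6]\[CH:7]=[CH:4]/[CH3:11]>>CC(C)(C)O/[C:8]([CH3:1])=[CH:3]/[CH:6]=[CH:7]\[CH:4]=[CH2:11]`. C8 carries the tert-butoxy group through its oxygen, and that group stays on C8 at both ends. C8 also carries the methylene end C1. On its other side C8 is bonded to C3, and the chain runs on through C6, C7 and C4 to the methyl end C11. H11 sits on C11. On the right of the arrow, the former H11 sits on C1. So H11-C11 breaks and H11-C1 forms. The chain rewrites itself: C8-C1 drops to a single bond, C3-C8 rises to a double bond, C6-C3 drops to a single bond, C7-C6 rises to a double bond, C4-C7 drops to a single bond, and C11-C4 rises to a double bond.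

As drawn, from left to right, this step is a [1,7]-sigmatropic hydrogen shift.

Now my questions. How high is the barrier? Which barrier do I mean, when one saddle point carries several numbers? Does the number move with the kind of energy? Does it move with the point I count from?

I fix the convention first: barriers are counted from the reactant at its lowest located minimum; unless something else is named they are given in electronic energy, in the gas phase, at ωB97M-V/def2-TZVP//B3LYP-D3(BJ)/def2-SVP. On that count the calculation finds a barrier in electronic energy above the reactant at its lowest located minimum at ωB97M-V/def2-TZVP//B3LYP-D3(BJ)/def2-SVP in the gas phase that comes to 27.5 kcal/mol. That is my anchor.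

I go through the kinds of energy one at a time. With zero-point energy I write down a barrier in electronic energy with zero-point energy above the reactant at its lowest located minimum at ωB97M-V/def2-TZVP//B3LYP-D3(BJ)/def2-SVP in the gas phase that comes to 24.8 kcal/mol. I note the shift as well: going from electronic energy to electronic energy with zero-point energy at B3LYP-D3(BJ)/def2-SVP in the gas phase lowers the barrier, counted from the reactant at its lowest located minimum, by 2.7 kcal/mol. Enthalpy is next, and here I have a barrier in enthalpy above the reactant at its lowest located minimum at ωB97M-V/def2-TZVP//B3LYP-D3(BJ)/def2-SVP in the gas phase that comes to 23.8 kcal/mol. I keep this shift too: going from electronic energy to enthalpy at B3LYP-D3(BJ)/def2-SVP in the gas phase lowers the barrier, counted from the reactant at its lowest located minimum, by 3.7 kcal/mol.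

Next I take a barrier in free energy (harmonic, 1 atm) above the reactant at its lowest located minimum at ωB97M-V/def2-TZVP//B3LYP-D3(BJ)/def2-SVP in the gas phase that comes to 26.7 kcal/mol. Going from electronic energy to free energy (harmonic, 1 atm) at B3LYP-D3(BJ)/def2-SVP in the gas phase moves the barrier, counted from the reactant at its lowest located minimum, by 0.8 kcal/mol, which counts as about the same.

The low modes are the next switch. The treatment after Grimme places the entropy of each vibration between that of a harmonic oscillator and that of a free rotor, with the softer vibrations closer to the rotor, while zero-point energy and enthalpy stay harmonic. With that treatment I get a barrier in free energy (low modes after Grimme, 1 atm) above the reactant at its lowest located minimum at ωB97M-V/def2-TZVP//B3LYP-D3(BJ)/def2-SVP in the gas phase that comes to 26.2 kcal/mol. Going from electronic energy to free energy (low modes after Grimme, 1 atm) at B3LYP-D3(BJ)/def2-SVP in the gas phase lowers the barrier, counted from the reactant at its lowest located minimum, by 1.3 kcal/mol.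

The standard state is the remaining switch. I change it for both treatments. The harmonic one gives a barrier in free energy (harmonic, 1 M) above the reactant at its lowest located minimum at ωB97M-V/def2-TZVP//B3LYP-D3(BJ)/def2-SVP in the gas phase that comes to 26.7 kcal/mol. The one after Grimme gives a barrier in free energy (low modes after Grimme, 1 M) above the reactant at its lowest located minimum at ωB97M-V/def2-TZVP//B3LYP-D3(BJ)/def2-SVP in the gas phase that comes to 26.2 kcal/mol.

Now the starting point. The path has a minimum at its reactant end, and that minimum is a starting point of its own. Counted from there, the calculation has a barrier in electronic energy above the minimum at the reactant end of the path at ωB97M-V/def2-TZVP//B3LYP-D3(BJ)/def2-SVP in the gas phase that comes to 24.2 kcal/mol.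

Where does the step lead? The path shows a reaction energy of -1.0 kcal/mol in electronic energy between the minima at the two ends of the path at B3LYP-D3(BJ)/def2-SVP in the gas phase. The path also shows a reaction energy of -0.1 kcal/mol in electronic energy between the minima at the two ends of the path at ωB97M-V/def2-TZVP//B3LYP-D3(BJ)/def2-SVP in the gas phase.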